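`[BH3-:1][NH3+:7].CC(=O)N(C)[C@@H](C)[CH:9]=[O:5]`

Notes on this step, for my later self. Bonds to account for: H7-O5 and H1-C9 form, H7-N7 and B1-H1 break, in `[BH3-:1][NH3+:7].CC(=O)N(C)[C@@H](C)[CH:9]=[O:5]>>[BH2:1][NH2:7].CC(=O)N(C)[C@@H](C)[CH2:9][OH:5]`. The step drawn here, read from left to right, is a transfer of two hydrogens from an amine borane to a carbonyl group.

Reading the left side: B1 is boron and N7 is nitrogen, bonded to each other, B1 with a formal minus and N7 with a formal plus. H1 is one of the three hydrogens on B1, and H7 is one of the three on N7. The other partner is `CC(=O)N(C)[C@@H](C)[CH:9]=[O:5]`. C9 is its carbonyl carbon, double-bonded to O5 and carrying one hydrogen. The carbon next to C9 is a stereocentre with a methyl group and an amide nitrogen on it, and that nitrogen carries a methyl and an acetyl group. All of this is drawn alike on both sides.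

On the right both formal charges are gone. Boron and nitrogen keep two hydrogens each, and `[BH2:1][NH2:7]` is what remains of that partner. The other product is `CC(=O)N(C)[C@@H](C)[CH2:9][OH:5]`: C9 now has two hydrogens, the former H1 and the one it already had, and O5 has one, the former H7. C9-O5 drops to a single bond. So H1 has to cross from B1 to C9, and H7 from N7 to O5.

For the numbers in these notes, what follows is electronic energy at B3LYP-D3(BJ)/def2-SVP in the gas phase wherever nothing else is named, with each barrier counted from the complex of the two partners. For the bonds, the charges are IAO charges and the bond orders are of Wiberg's kind, in the IAO basis. Along the path the bonds change in one stage.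

Look at H1 between B1 and C9, and at H7 between N7 and O5: at 26% of the stretch of the path in which the bonds change the electronic energy at B3LYP-D3(BJ)/def2-SVP in the gas phase is 6.7 kcal/mol above the complex of the two partners, with H7-O5 at 1.69 Å (bond order 0.10), H1-C9 at 1.70 Å (0.17), H7-N7 at 1.04 Å (0.80), B1-H1 at 1.25 Å (0.77).

Where does the transition state lie on this stretch? The transition state comes at 49% of the stretch of the path in which the bonds change. How far have the bond changes come at that point? Judged by how far the bond changes have come at the transition state, 40% on average (under 40% early, over 60% late), the transition state is central; the per cent of the stretch says where it lies on the way, which is another measure. How high is the barrier there? The computed climb comes out as a barrier of 9.9 kcal/mol in electronic energy above the complex of the two partners at B3LYP-D3(BJ)/def2-SVP in the gas phase. Next to it stands a barrier of 14.0 kcal/mol in electronic energy above the complex of the two partners at ωB97M-V/def2-TZVP//B3LYP-D3(BJ)/def2-SVP in the gas phase.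

Take H7-O5, H1-C9, H7-N7 and B1-H1 once more on the descent: at 96% of the stretch of the path in which the bonds change the electronic energy at B3LYP-D3(BJ)/def2-SVP in the gas phase is 11.7 kcal/mol below the complex of the two partners, with H7-O5 at 0.98 Å (bond order 0.77), H1-C9 at 1.11 Å (0.89), H7-N7 at 1.76 Å (0.10), B1-H1 at 1.99 Å (0.05).

The point at 96% of that stretch is not the path's end: its energy stands 8.4 kcal/mol above the minimum at the product end of the path. The calculation gives a -20.1 kcal/mol reaction energy in electronic energy between the minima at the two ends of the path at B3LYP-D3(BJ)/def2-SVP in the gas phase.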